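`O=[C:4]([OH:8])[C:7](O)(O)C[CH:3]=[O:9]`

Two bonds to make, C7-C3 and O9-H8, and two to break, C7-C4 and O8-H8, in the reaction `O=[C:4]([OH:8])[C:7](O)(O)C[CH:3]=[O:9]>>O[C:7]1(O)C[CH:3]1[OH:9].O=[C:4]=[O:8]`. The steps classed with this one are steps that start from one molecule, taken from two public data sets and computed anew; they share one pattern of bonds with it: a carbon-carbon bond forms, a hydrogen-oxygen bond forms, a carbon-carbon bond breaks, a hydrogen-oxygen bond breaks, a carbon-oxygen single bond becomes a double bond and a carbon-oxygen double bond becomes a single bond. Of a structure only the changing bonds, and which of them have an atom in common, decide on membership; 10 non-hydrogen atoms is the largest member's size.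

C4-O8 rises to a double bond and C3-O9 drops to a single bond. The reactant is one molecule with four carbons: a carboxylic acid whose carboxyl carbon C4 carries the hydroxyl oxygen O8, with its hydrogen H8, and a carbonyl oxygen. C4 is attached to C7, a carbon with two hydroxyl groups. C7 also bears a methylene carbon, and that methylene is attached to the aldehyde carbon C3, which carries O9 as its carbonyl oxygen and one hydrogen. H8 passes from O8 to O9. C4 departs with both its oxygens as carbon dioxide. The other product is a cyclopropane: the new C7-C3 bond closes a three-membered ring of C7, the methylene carbon and C3. In it C7 bears two hydroxyl groups, and C3 bears the hydroxyl group O9-H8 and one hydrogen. At the saddle point the reacting atoms form a ring of six atoms.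

On geometries from B3LYP-D3(BJ)/def2-SVP throughout: electronic energies in the gas phase, with barriers from the minimum at the reactant end of the path. This step's barrier reads 56.7 kcal/mol at M06-2X/def2-TZVP and 58.7 kcal/mol at ωB97M-V/def2-TZVP, a move by +2.0 kcal/mol. For that change the class's median is +0.4 kcal/mol over 178 steps computed alike; eight of ten lie between -0.5 kcal/mol and +2.2 kcal/mol; this step lies inside that span. The class's median move is small, +0.4 kcal/mol, so it is the allowance that counts; take the barrier at M06-2X/def2-TZVP of a next step computed alike and add the median of its class; the barrier at ωB97M-V/def2-TZVP should lie within 1.8 kcal/mol of that: of the steps counted, eight of ten or more bear that out. Taken as it is, this step's barrier at M06-2X/def2-TZVP misses the one at ωB97M-V/def2-TZVP by 2.0 kcal/mol; the sum with the median, 57.1 kcal/mol, is 1.6 kcal/mol off, within the allowance. This step is itself among the 178 steps counted.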